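`c1cc([C:9]#[C:6][CH2:1][B:2]2OCCO2)co1.FC[CH:4]=[O:8]`

In what order do the bonds change when the boron compound below meets the aldehyde, and how high is the barrier?

The ring of atoms in which the bonds change holds six atoms, C1, B2, O8, C4, C9 and C6 in that sequence, and they carry these labels in the reaction `c1cc([C:9]#[C:6][CH2:1][B:2]2OCCO2)co1.FC[CH:4]=[O:8]>>FC[C@@H:4]([C:9](c1ccoc1)=[C:6]=[CH2:1])[O:8][B:2]1OCCO1`. As drawn, from left to right, this step is a propargylboration of an aldehyde, in which the far end of the triple bond takes the carbonyl carbon over a ring of six.

The structures give the starting point. C1 is a methylene carbon joined to B2 and to C6. C6 and C9 share the triple bond, and C9 carries the furan ring. B2 belongs to a ring of five atoms, two of them oxygen. In the aldehyde, C4 is double-bonded to O8 and carries a fluoromethyl group. Going round the six-membered ring, C9-C4 forms, B2-O8 forms and C1-B2 breaks. C6-C1 rises to a double bond, the triple bond C9-C6 becomes a double bond, and O8-C4 drops to a single bond. In the drawn product, C9, C6 and C1 make a chain with two double bonds, and O8 links C4 to B2.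

Energies are given in electronic energy at B3LYP-D3(BJ)/def2-SVP in the gas phase and a barrier is counted from the complex of the two partners, unless something else is named. The charges are IAO charges and the bond orders are of Wiberg's kind, in the IAO basis.

The distances to read along the path are those of C9-C4, B2-O8 and C1-B2. Once 1% of the stretch of the path in which the bonds change lies behind, the electronic energy at B3LYP-D3(BJ)/def2-SVP in the gas phase has come to 2.9 kcal/mol above the complex of the two partners; C9-C4 measures 2.96 Å (bond order 0.02), B2-O8 measures 2.19 Å (0.17), C1-B2 measures 1.59 Å (0.91).

Where does the transition state lie? The transition state is reached at 62% of the stretch of the path in which the bonds change.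

How high is the barrier? The calculation gives a barrier of 11.8 kcal/mol in electronic energy above the complex of the two partners at B3LYP-D3(BJ)/def2-SVP in the gas phase. Beside it stands a barrier of 14.3 kcal/mol in electronic energy above the complex of the two partners at ωB97M-V/def2-TZVP//B3LYP-D3(BJ)/def2-SVP in the gas phase.

How far have the three forming and breaking bonds come at that saddle point? The three forming and breaking bonds have made 46% of their change in bond order at the transition state, on average: by that measure (under 40% early, over 60% late) it is central; where it lies on the way, in per cent of the stretch, is another measure.

Which of the two new bonds has come further there? At the transition state, C9-C4 is less advanced than B2-O8.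

The path has a single stage.

Do the bonds change together or one after the other? Along the path C9-C4 lags behind B2-O8, and along the path C9-C4 and C1-B2 change together.

Look again at C9-C4, B2-O8 and C1-B2. Once 76% of the stretch of the path in which the bonds change lies behind, the electronic energy at B3LYP-D3(BJ)/def2-SVP in the gas phase has come to 5.3 kcal/mol above the complex of the two partners; C9-C4 measures 1.84 Å (bond order 0.67), B2-O8 measures 1.43 Å (0.92), C1-B2 measures 1.97 Å (0.35). The point at 76% of that stretch is not the path's end: its energy stands 38.0 kcal/mol above the minimum at the product end of the path. For the whole step the calculation finds a reaction energy that comes to -32.7 kcal/mol in electronic energy between the minima at the two ends of the path at B3LYP-D3(BJ)/def2-SVP in the gas phase.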